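Which bonds must be made and broken in `C[C:9]#[N+:4][CH-:6]/[C:1](C)=[N:7]/C1CC1>>C[c:9]1[n:4][cH:6][c:1](C)[n:7]1C1CC1`, and what does the drawing place at the reacting atoms?

As drawn, from left to right, this step is a ring closure of a C-imidoyl nitrile ylide to an imidazole.

C9-N7 is the one bond to be made, and no bond has to be broken outright. The reactant is an open chain. C9 carries a methyl group and is triply bonded to N4, which bears the formal positive charge. N4 is singly bonded to C6, which bears one hydrogen and the formal negative charge. C6 is singly bonded to C1, which carries a methyl group and is doubly bonded to N7, and N7 carries a cyclopropyl group. The new bond joins C9 to N7 and closes a five-membered ring of C9, N4, C6, C1 and N7. Written with localised bonds, the imidazole has a double bond at C9-N4 in place of the triple bond. C1-N7 drops to a single bond, and C6-C1 rises to a double bond. The product carries no formal charge on any atom, and N7 is bonded to C9, C1 and the cyclopropyl group.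

A barrier is counted from the reactant at its lowest located minimum; the geometries are those optimised in the gas phase, and a solvent model enters by single-point energies on them; all barriers rest on electronic energies from B3LYP-D3(BJ)/def2-SVP. This step's barrier stands at 2.2 kcal/mol in the gas phase and at 2.6 kcal/mol in a conductor-like polarizable continuum model of toluene: a change of +0.4 kcal/mol. With 64 steps of this class counted, a median shift of +0.5 kcal/mol is found, and a span of +0.2 kcal/mol to +0.8 kcal/mol for eight of ten; this step is one of the counted; it lies within that span. If a further step of this class is in question, the class's rule gives that step's barrier in the conductor-like model of toluene as the one in the gas phase plus 0.5 kcal/mol, plus or minus 0.3 kcal/mol, the farthest that the span runs from its median; the margin takes up the spread of the shift: how near a continuum model comes to a real solvent is another matter; at 0.3 kcal/mol the margin is over half of the median's 0.5 kcal/mol: the rule says which way the barrier shifts rather than how far. On the present step 2.2 kcal/mol plus 0.5 kcal/mol comes out at 2.7 kcal/mol; in the conductor-like model of toluene the calculation finds 2.6 kcal/mol, so that 0.1 kcal/mol lies between the two, inside the margin; had nothing been added, 0.4 kcal/mol would lie between the two.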